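We start with the bonds in `C[C:8]#[N+:7][N-:5][C:2](F)=[CH2:4]>>C[C:8]1=[N:7][N:5]=[C:2](F)[CH2:4]1`: C8-C4 forms, and nothing breaks as drawn. Read along the chain from C8 through N7 and N5 to C2 and C4, and the two ends are the atoms that meet. The rest is a reshuffling along that chain: C2-C4 drops to a single bond, N5-C2 rises to a double bond, and C8-N7, drawn triple on the left, stands double on the right. The formal plus on N7 and the formal minus on N5 are gone on the right. The drawn product `C[C:8]1=[N:7][N:5]=[C:2](F)[CH2:4]1` has a five-membered ring. The methyl group stays on C8 and the fluorine on C2. As drawn, from left to right, this step is a 1,5-electrocyclisation of an N-vinyl nitrile imine.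

How high is this step? One saddle point carries several numbers, all correct, so we need to say which one we mean. What does each added term do to the number? What happens when the same geometries go to other levels, and what does a continuum medium do? Energies are given in electronic energy at ωB97M-V/def2-TZVP//B3LYP-D3(BJ)/def2-SVP in the gas phase, unless something else is named, and a barrier is counted from the reactant at its lowest located minimum. On that footing the calculation gives a 15.4 kcal/mol barrier in electronic energy above the reactant at its lowest located minimum at ωB97M-V/def2-TZVP//B3LYP-D3(BJ)/def2-SVP in the gas phase.

Now we walk through the kinds of energy, keeping one saddle point in view throughout. Zero-point energy is the vibrational energy that a molecule keeps even in its lowest vibrational state. With that term in, we write down a 14.9 kcal/mol barrier in electronic energy with zero-point energy above the reactant at its lowest located minimum at ωB97M-V/def2-TZVP//B3LYP-D3(BJ)/def2-SVP in the gas phase. Going from electronic energy to electronic energy with zero-point energy at B3LYP-D3(BJ)/def2-SVP in the gas phase moves the barrier, counted from the reactant at its lowest located minimum, by 0.5 kcal/mol, which counts as about the same. Enthalpy comes next, with a 14.2 kcal/mol barrier in enthalpy above the reactant at its lowest located minimum at ωB97M-V/def2-TZVP//B3LYP-D3(BJ)/def2-SVP in the gas phase. Going from electronic energy to enthalpy at B3LYP-D3(BJ)/def2-SVP in the gas phase lowers the barrier, counted from the reactant at its lowest located minimum, by 1.2 kcal/mol. For free energy we have a 16.2 kcal/mol barrier in free energy (harmonic, 1 atm) above the reactant at its lowest located minimum at ωB97M-V/def2-TZVP//B3LYP-D3(BJ)/def2-SVP in the gas phase. Going from electronic energy to free energy (harmonic, 1 atm) at B3LYP-D3(BJ)/def2-SVP in the gas phase moves the barrier, counted from the reactant at its lowest located minimum, by 0.8 kcal/mol, which counts as about the same. The treatment of the low modes brings in a 15.8 kcal/mol barrier in free energy (low modes after Grimme, 1 atm) above the reactant at its lowest located minimum at ωB97M-V/def2-TZVP//B3LYP-D3(BJ)/def2-SVP in the gas phase. Going from electronic energy to free energy (low modes after Grimme, 1 atm) at B3LYP-D3(BJ)/def2-SVP in the gas phase moves the barrier, counted from the reactant at its lowest located minimum, by 0.4 kcal/mol, which counts as about the same. Then we turn to the standard state, where the harmonic treatment shows a 16.2 kcal/mol barrier in free energy (harmonic, 1 M) above the reactant at its lowest located minimum at ωB97M-V/def2-TZVP//B3LYP-D3(BJ)/def2-SVP in the gas phase. The low-mode treatment shows a 15.8 kcal/mol barrier in free energy (low modes after Grimme, 1 M) above the reactant at its lowest located minimum at ωB97M-V/def2-TZVP//B3LYP-D3(BJ)/def2-SVP in the gas phase.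

Now we hold the geometries still and change the level. With the saddle point and the minima on both sides kept as optimised at B3LYP-D3(BJ)/def2-SVP, the barrier in electronic energy above the reactant at its lowest located minimum in the gas phase comes to 19.1 kcal/mol at B3LYP-D3(BJ)/def2-SVP, 17.0 kcal/mol at B3LYP-D3(BJ)/6-31G(d), 17.9 kcal/mol at B3LYP-D3(BJ)/def2-TZVP, 19.4 kcal/mol at M06-2X/def2-TZVP and 15.4 kcal/mol at ωB97M-V/def2-TZVP. Set against the geometry's own level, going from B3LYP-D3(BJ)/def2-SVP to B3LYP-D3(BJ)/6-31G(d)//B3LYP-D3(BJ)/def2-SVP, in electronic energy in the gas phase, lowers the barrier, counted from the reactant at its lowest located minimum, by 2.1 kcal/mol. Next, going from B3LYP-D3(BJ)/def2-SVP to B3LYP-D3(BJ)/def2-TZVP//B3LYP-D3(BJ)/def2-SVP, in electronic energy in the gas phase, lowers the barrier, counted from the reactant at its lowest located minimum, by 1.2 kcal/mol. Changing the functional as well, going from B3LYP-D3(BJ)/def2-SVP to M06-2X/def2-TZVP//B3LYP-D3(BJ)/def2-SVP, in electronic energy in the gas phase, moves the barrier, counted from the reactant at its lowest located minimum, by 0.3 kcal/mol, which counts as about the same.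

What about a continuum medium? For acetonitrile, going from the gas phase to the SMD (solvation model based on density) continuum model of acetonitrile at B3LYP-D3(BJ)/def2-SVP, in electronic energy, moves the barrier, counted from the reactant at its lowest located minimum, by 0.8 kcal/mol, which counts as about the same. For toluene, going from the gas phase to a conductor-like polarizable continuum model of toluene at B3LYP-D3(BJ)/def2-SVP, in electronic energy, moves the barrier, counted from the reactant at its lowest located minimum, by 0.6 kcal/mol, which counts as about the same, and going from the gas phase to the SMD (solvation model based on density) continuum model of toluene at B3LYP-D3(BJ)/def2-SVP, in electronic energy, moves the barrier, counted from the reactant at its lowest located minimum, by 0.3 kcal/mol, which counts as about the same.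

Where does the step lead? This step ends on a -36.9 kcal/mol reaction energy in electronic energy between the minima at the two ends of the path at B3LYP-D3(BJ)/def2-SVP in the gas phase. The same step shows a -47.4 kcal/mol reaction energy in electronic energy between the minima at the two ends of the path at ωB97M-V/def2-TZVP//B3LYP-D3(BJ)/def2-SVP in the gas phase.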